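`CO[C:4]1=[C:11](C)[C@H:7]2[CH:1]=[C:8](C)[C@@H:3]1[C:10](=O)[O:5]2>>CO[c:4]1[cH:3][c:8](C)[cH:1][cH:7][c:11]1C.O=[C:10]=[O:5]`

`CO[C:4]1=[C:11](C)[C@H:7]2[CH:1]=[C:8](C(F)(F)F)[C@@H:3]1[C:10](=O)[O:5]2>>O=[C:10]=[O:5].CO[c:4]1[cH:3][c:8](C(F)(F)F)[cH:1][cH:7][c:11]1C`

One class holds both reactions shown: taken from left to right as drawn, either one is a retro-Diels-Alder loss of carbon dioxide from the bicyclic adduct of a 2-pyrone and an alkyne.

In the methyl member and the trifluoromethyl member alike, one bicyclic molecule stands on the left-hand side, and two molecules stand on the right-hand side: carbon dioxide and a substituted benzene. On the left, C3, C4, C11, C7, C1 and C8 form a six-membered carbon ring, and the bridgeheads C3 and C7 are also linked through the carbonyl carbon C10 and the ring oxygen O5. Two bonds break: C3-C10 and C7-O5. No bond joins two atoms on the right that are unbonded on the left. C10 and O5 end up in carbon dioxide, in which O5-C10 rises to a double bond. The six ring carbons make up the benzene ring of the right-hand side: C3-C8, C3-C4, C1-C7 and C7-C11, drawn single on the left, and C8-C1 and C4-C11, drawn double there, are all aromatic ring bonds on the right.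

The one group that is changed is the substituent on C8: methyl in the methyl member, trifluoromethyl in the trifluoromethyl member. On the left, C8 is an end of C3-C8 and of C8-C1, and it stands next to C3, the ring end of the breaking bond C3-C10; C1 stands between C8 and C7, the ring end of the breaking bond C7-O5. On the right, the group stands on C8 of the benzene ring, flanked by C3 and C1.

At neither level is a structure relaxed again: reactants and products stand as optimised at B3LYP-D3(BJ)/def2-SVP; one definition serves both members: right-hand side less left-hand side, taken between the separate, relaxed molecules of the two sides; only the level changes; the reaction energies stay electronic and in the gas phase; reaction energies are ranked with their signs, the more negative being the lower, and not ranked at 1.0 kcal/mol or less apart.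

The methyl member's reaction energy at B3LYP-D3(BJ)/def2-SVP amounts to -47.0 kcal/mol, the trifluoromethyl member's to -48.9 kcal/mol; the two differ by 1.9 kcal/mol, with the trifluoromethyl member the lower.

For the reaction energy at ωB97M-V/def2-TZVP the calculation returns -43.8 kcal/mol for the methyl member and -46.3 kcal/mol for the trifluoromethyl member; the difference comes to 2.5 kcal/mol, and the lower value belongs to the trifluoromethyl member.

Run the trifluoromethyl member's reaction forwards and the methyl member's backwards, on paper: the energy of that exchange is the trifluoromethyl member's reaction energy less the methyl member's.

The methyl member's reaction energy shifts by +3.2 kcal/mol between B3LYP-D3(BJ)/def2-SVP and ωB97M-V/def2-TZVP; the trifluoromethyl member's shifts by +2.6 kcal/mol; the difference was -1.9 kcal/mol and becomes -2.5 kcal/mol: a change of 0.6 kcal/mol.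

In this class, where 326 pairs of 245 reactions are counted, a pair's difference changes by a median of 0.3 kcal/mol, against 3.7 kcal/mol for a reaction energy alone, both as sizes; in eight pairs out of ten the change is 0.6 kcal/mol or less; of 247 pairs with a lower member at B3LYP-D3(BJ)/def2-SVP, that member is still the lower at ωB97M-V/def2-TZVP in 227, the other one in none, and the call is too close in 20; that count includes this pair.

For one more pair from the class, estimate the difference at ωB97M-V/def2-TZVP by the one at B3LYP-D3(BJ)/def2-SVP; eight times out of ten the two lie within 0.6 kcal/mol; the ranking is kept in 227 of 247 ranked pairs; single reaction energies are shifted at least twice as much, 3.7 kcal/mol against 0.3 kcal/mol in the median; the 0.6 kcal/mol reflects how the differences scatter, not how accurate either level is.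

In this pair the difference changes by 0.6 kcal/mol, within the rule's 0.6 kcal/mol; the ranking is the same both times: the trifluoromethyl member lies lower at B3LYP-D3(BJ)/def2-SVP and at ωB97M-V/def2-TZVP.

How often such an estimate holds was counted on some computed cases of the class; for further cases it may hold less often.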